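`COC(=O)[C@@:8]12[C@@H](c3ncco3)C[C@@H:7]([CH:3]=[CH:6]1)[O:1][C:9]2=O`

A methyl ester group stands on C8 in `COC(=O)[C@@:8]12[C@@H](c3ncco3)C[C@@H:7]([CH:3]=[CH:6]1)[O:1][C:9]2=O>>COC(=O)[C:8]1=[CH:6][CH:3]=[CH:7]C[C@@H]1c1ncco1.O=[C:9]=[O:1]`, and the saturated ring carbon bonded to C8 carries an oxazole ring, joined through the carbon between its nitrogen and its oxygen. The step drawn here, read from left to right, is a retro-Diels-Alder loss of carbon dioxide from the bicyclic adduct of a 2-pyrone and an alkene. The reactant is a bicyclic lactone with C8 and C7 as its bridgeheads. Three bridges of two atoms each connect them. The first is the alkene unit of C6 and C3, with C6 bonded to C8 and C3 bonded to C7. The second is the lactone unit, in which O1 is bonded to C7, C9 is bonded to C8, and C9 bears a carbonyl oxygen. The third is saturated: the oxazole-bearing carbon on C8, then a methylene group on C7. Each of C7, C6 and C3 carries one hydrogen, and C8 carries none. Two bonds break, C8-C9 and C7-O1, and both belong to the lactone bridge. O1-C9 rises to a double bond, and the bridge is released as carbon dioxide. C8-C6 rises to a double bond, C3-C7 rises to a double bond, and C6-C3 drops to a single bond. The organic product has a six-membered carbocycle holding a conjugated diene, with C8 and C7 as its two ends and the ester group attached directly at C8. Every barrier is taken from the reactant at its lowest located minimum; the geometries are those optimised in the gas phase, and a solvent model enters by single-point energies on them; one level serves throughout, B3LYP-D3(BJ)/def2-SVP, and the energies are electronic. The barrier of this step is 27.6 kcal/mol in a conductor-like polarizable continuum model of acetonitrile, 27.9 kcal/mol in the SMD (solvation model based on density) continuum model of acetonitrile, a shift of +0.3 kcal/mol with the change of model. Among the steps counted for the class, 400 in all, a median shift of +0.3 kcal/mol is found, and a span of +0.1 kcal/mol to +0.4 kcal/mol for eight of ten; this step, itself counted, lies within that span. With a further step of the class in view, add 0.3 kcal/mol to the value in the conductor-like model of acetonitrile, and the result estimates that step's barrier in the SMD model of acetonitrile; the margin that goes with the estimate is 0.2 kcal/mol, the span's greatest distance from the median; the margin tells how well the one model's barrier can stand in for the other's, nothing on either model's accuracy; at 0.2 kcal/mol the margin is over half of the median's 0.3 kcal/mol: the rule says which way the barrier shifts rather than how far. Put to this step, the rule gives 27.6 kcal/mol plus 0.3 kcal/mol, or 27.9 kcal/mol: to the tenth the barrier computed in the SMD model of acetonitrile; the barrier in the conductor-like model of acetonitrile, left as it is, lies 0.3 kcal/mol from the value computed in the SMD model of acetonitrile.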